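Start with the drawing and trust nothing beyond it: `O=c1o[cH:6][cH:4][c:5](-c2ccccc2)[cH:8]1.C[C:2]#[CH:7]>>C[C:2]1=[CH:7][C@H:6]2OC(=O)[C@@H:8]1[C:5](c1ccccc1)=[CH:4]2`. In the ring of `O=c1[cH:8][c:5](-c2ccccc2)[cH:4][cH:6]o1`, C6 carries one hydrogen and is bonded to the ring oxygen. C8 also carries one hydrogen and is bonded to the carbonyl carbon. C5 bears the phenyl group and is bonded to C8, while C4 lies between C5 and C6 with a hydrogen of its own. In `[CH:7]#[C:2]C`, C2 bears the methyl group and C7 is the terminal carbon with its hydrogen. Two bonds form: C8-C2 and C6-C7. In the drawn product, the ring oxygen stays on C6 and the carbonyl carbon stays on C8.

As drawn, from left to right, this step is a Diels-Alder reaction of a 2-pyrone with an alkyne.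

What would one expect from these groups? The forecaster reasoned that both new bonds would form through a single transition state with no intermediate, so the path should run in one stage. The forecaster thought the unactivated alkyne would bring no strong polarization to lower the barrier much. The forecaster argued that the ring oxygen would push electron density to C6, and it reasoned that C8 would be the poorer nucleophile beside the carbonyl, but this is mistaken: in this 2-pyrone C8 is the more nucleophilic end of the diene and C6 the electrophilic one. On the alkyne, the forecaster thought, the methyl group should donate into C2, which would leave the terminal C7 as the more electrophilic end; this is probably mistaken too, since a methyl group tends to make the terminal carbon the more nucleophilic end. On the forecaster's premises, the complementary pair should be C6 with C7, so C6-C7 should change ahead of C8-C2. The transition state should lie at a central point, neither reactant-like nor product-like.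

Two conventions come next. What follows is electronic energy at B3LYP-D3(BJ)/def2-SVP in the gas phase wherever nothing else is named, with each barrier counted from the complex of the two partners. Likewise, by bond order is meant the Wiberg bond order in the IAO basis, by charge the IAO charge.

Take the atoms that must meet: how far apart are C8 and C2, and C6 and C7? 24% into the stretch of the path in which the bonds change, the electronic energy at B3LYP-D3(BJ)/def2-SVP in the gas phase stands at 22.4 kcal/mol above the complex of the two partners; C8-C2 is 2.48 Å long (bond order 0.14), C6-C7 is 2.29 Å long (0.20).

Where does the transition state lie? The transition state comes at 38% of the stretch of the path in which the bonds change.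

How high is that barrier, and can one number be trusted alone? The calculation finds a barrier of 28.2 kcal/mol in electronic energy above the complex of the two partners at ωB97M-V/def2-TZVP//B3LYP-D3(BJ)/def2-SVP in the gas phase. Beside it stands a barrier of 25.4 kcal/mol in electronic energy above the complex of the two partners at B3LYP-D3(BJ)/def2-SVP in the gas phase. The blind forecast of 27.0 kcal/mol for the barrier in electronic energy above the complex of the two partners at B3LYP-D3(BJ)/def2-SVP in the gas phase lies 1.6 kcal/mol over the calculated value and counts as a hit.

On position along the path, the blind forecast that the transition state would be central does not hold: judged by how far the bond changes have come at the transition state, 34% on average (under 40% early, over 60% late), the transition state is early; the per cent of the stretch says where it lies on the way, which is another measure.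

Do C6-C7 and C8-C2 change together or one after the other? The blind forecast that C6-C7 would change before C8-C2 along the path has the numbers leaning its way: they put C6-C7 ahead, though not by enough on every measure for a firm call.

And the number of stages on the path? The forecast that the path would run in one stage holds: the path has a single stage.

What of C8-C2 and C6-C7 at the close of that stretch? 100% into the stretch of the path in which the bonds change, the electronic energy at B3LYP-D3(BJ)/def2-SVP in the gas phase stands at 21.6 kcal/mol below the complex of the two partners; C8-C2 is 1.64 Å long (bond order 0.90), C6-C7 is 1.56 Å long (0.97).

At 100% of that stretch the path is not yet at its end: the energy there lies 9.9 kcal/mol above the minimum at the product end of the path. The step carries a -31.5 kcal/mol reaction energy in electronic energy between the minima at the two ends of the path at B3LYP-D3(BJ)/def2-SVP in the gas phase.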